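The reactant `C[Se@:4](=[O:6])[C:5](C)(C)[CH2:3]CC(F)(F)F` has Se4 joined to O6, to a methyl group and to C5, and C5 carries two methyl groups as well. Next to C5 stands C3, which holds H3 and a methylene group, and that methylene bears the trifluoromethyl group. The step as drawn is `C[Se@:4](=[O:6])[C:5](C)(C)[CH2:3]CC(F)(F)F>>C[Se:4][OH:6].C[C:5](C)=[CH:3]CC(F)(F)F`. H3-O6 forms, H3-C3 and C5-Se4 break, Se4-O6 drops to a single bond, and C3-C5 rises to a double bond. The second member, `C[Se@@:4](=[O:6])[C:5](C)(C)[CH2:3]CC(F)F`, carries a difluoromethyl group in the same place, with one hydrogen in the position of one fluorine. The change sits beyond the methylene on C3, away from every atom that gains or loses a bond.

The forecaster reasoned that a group this remote would act mainly by induction. Stronger withdrawal was expected to ease the transfer of H3 and to hinder the forming alkene, and these two effects should largely cancel. The step from two fluorines to three should also count for little through two saturated carbons. The forecaster concluded that the two barriers would be about the same, and it guessed a figure for the gap between them.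

Unless something else is named, an energy here is an electronic energy at ωB97M-V/def2-TZVP on geometries from B3LYP-D3(BJ)/def2-SVP in the gas phase and a barrier is counted from the reactant at its lowest located minimum. The blind forecast that the two barriers would come out about the same does not hold: the barrier in electronic energy above the reactant at its lowest located minimum at ωB97M-V/def2-TZVP//B3LYP-D3(BJ)/def2-SVP in the gas phase for the trifluoromethyl member, 25.1 kcal/mol, is higher than that for the difluoromethyl member, 23.7 kcal/mol. On the gap: the blind forecast of 0.4 kcal/mol for the gap between the two barriers in electronic energy above the reactant at its lowest located minimum at ωB97M-V/def2-TZVP//B3LYP-D3(BJ)/def2-SVP in the gas phase came out 1.0 kcal/mol too small. In the calculation, the barrier in electronic energy above the reactant at its lowest located minimum at ωB97M-V/def2-TZVP//B3LYP-D3(BJ)/def2-SVP in the gas phase of the difluoromethyl member lies 1.4 kcal/mol below that of the trifluoromethyl member.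

Now the two transition states. Charges are IAO charges and bond orders are Wiberg bond orders in the IAO basis, at B3LYP-D3(BJ)/def2-SVP. The methylene that carries the changed group sits on C3. The bonds to ask about next are H3-C3 and H3-O6. Here H3-C3 and H3-O6 are about equally far along at the transition state of the trifluoromethyl member, and H3-C3 and H3-O6 are about equally far along at the transition state of the difluoromethyl member. Then comes C5-Se4: at the transition state of the trifluoromethyl member, C5-Se4 and H3-C3 are about equally far along. Atom by atom and bond by bond, the two members are about the same in the mean share of their change in bond order that the three forming and breaking bonds have made, the charge on H3, the charge on C3, the charge on C5, the charge on Se4, the charge on O6 and the synchronicity, all at the transition state. As for the position on the path, the transition state is central in both members.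

The step ends in the separate products, and there the reaction energy in electronic energy between the separate, relaxed molecules of the two sides at ωB97M-V/def2-TZVP//B3LYP-D3(BJ)/def2-SVP in the gas phase for the difluoromethyl member, -0.2 kcal/mol, is lower than that for the trifluoromethyl member, 1.3 kcal/mol. A second pair of barrier values remains to be set beside the first: the barrier in electronic energy above the reactant at its lowest located minimum at B3LYP-D3(BJ)/def2-SVP in the gas phase for the trifluoromethyl member, 17.3 kcal/mol, and that for the difluoromethyl member, 17.1 kcal/mol, are about the same.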